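Start with the drawing. `N#C[C:2]1=[CH:5]CC[CH:9]=[CH:1]1` is a six-membered ring with two ring double bonds. The diene runs C5, C2, C1, C9, and its two ends, C5 and C9, are linked through two methylene groups. The cyano group sits on C2, right next to the end C5, while C1 and C9 each carry a hydrogen. The partner `O=[N+]([O-])[C:4]#[C:3]C(F)(F)F` is an alkyne with the nitro group directly on C4 and the trifluoromethyl group directly on C3.

The full change as drawn: `N#C[C:2]1=[CH:5]CC[CH:9]=[CH:1]1.O=[N+]([O-])[C:4]#[C:3]C(F)(F)F>>N#C[C:2]1=[CH:1][C@@H:9]2CC[C@H:5]1[C:3](C(F)(F)F)=[C:4]2[N+](=O)[O-]`. As drawn, from left to right, this step is a Diels-Alder reaction with an alkyne as the dienophile. C5-C3 and C9-C4 are the new bonds, C2-C1 rises to a double bond, C3-C4 drops from a triple to a double bond, and C5-C2 and C1-C9 drop to a single bond. At the transition state the reacting atoms form a ring of six atoms.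

The forecaster reasoned that the ring would hold the diene in its reactive shape at no cost. It expected the two groups on the alkyne to make that partner an excellent acceptor. The forecaster thought the cyano group on C2 would weaken the diene as a donor. It concluded that the barrier should sit under that of an unactivated pair but above the very low values of electron-rich dienes. For the overall energy, the forecaster reasoned that two new carbon-carbon sigma bonds in place of two pi bonds should be a strongly favourable exchange.

Now the conventions: energies are given in electronic energy at ωB97M-V/def2-TZVP//B3LYP-D3(BJ)/def2-SVP in the gas phase and a barrier is counted from the separated molecules, unless something else is named. The saddle point stands at a barrier of 9.5 kcal/mol at ωB97M-V/def2-TZVP//B3LYP-D3(BJ)/def2-SVP in the gas phase, in electronic energy, above the separated molecules. The blind forecast of 17.0 kcal/mol for the barrier in electronic energy above the separated molecules at ωB97M-V/def2-TZVP//B3LYP-D3(BJ)/def2-SVP in the gas phase was 7.5 kcal/mol too high.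

The two partners can also sit together as a complex, which gives a second starting point. Counted that way, the step has a barrier of 15.8 kcal/mol at ωB97M-V/def2-TZVP//B3LYP-D3(BJ)/def2-SVP in the gas phase, in electronic energy, above the complex of the two partners. How far apart do the two zeros lie? Counted from the complex of the two partners the barrier in electronic energy at B3LYP-D3(BJ)/def2-SVP in the gas phase is 9.3 kcal/mol higher than counted from the separated molecules. One caution: in a basis of this size each partner borrows the other's basis functions once the two are close, which lowers the complex and the transition state by a few kcal/mol against the separated molecules (basis-set superposition).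

Next question: keep the structures fixed and change the method. Across the methods, one set of structures, the saddle point and the minima on both sides as optimised at B3LYP-D3(BJ)/def2-SVP, gives a barrier in electronic energy above the separated molecules in the gas phase of 2.1 kcal/mol at B3LYP-D3(BJ)/def2-SVP, 5.7 kcal/mol at M06-2X/6-31G(d), 9.4 kcal/mol at M06-2X/def2-TZVP and 9.5 kcal/mol at ωB97M-V/def2-TZVP. Two shifts are worth writing down. With B3LYP-D3(BJ)/def2-SVP as the reference, M06-2X/6-31G(d)//B3LYP-D3(BJ)/def2-SVP gives a barrier, counted from the separated molecules, that is 3.6 kcal/mol higher, in electronic energy in the gas phase. With B3LYP-D3(BJ)/def2-SVP as the reference, M06-2X/def2-TZVP//B3LYP-D3(BJ)/def2-SVP gives a barrier, counted from the separated molecules, that is 7.3 kcal/mol higher, in electronic energy in the gas phase.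

Last, where the step leads. On the overall energy, the blind forecast of -45.0 kcal/mol for the reaction energy in electronic energy between the separate, relaxed molecules of the two sides at ωB97M-V/def2-TZVP//B3LYP-D3(BJ)/def2-SVP in the gas phase was 28.7 kcal/mol too high. The step ends at a reaction energy of -73.7 kcal/mol at ωB97M-V/def2-TZVP//B3LYP-D3(BJ)/def2-SVP in the gas phase, in electronic energy, between the separate, relaxed molecules of the two sides. The path spans a reaction energy of -67.4 kcal/mol at ωB97M-V/def2-TZVP//B3LYP-D3(BJ)/def2-SVP in the gas phase, in electronic energy, between the minima at the two ends of the path. The same path also carries a reaction energy of -64.7 kcal/mol at B3LYP-D3(BJ)/def2-SVP in the gas phase, in electronic energy, between the minima at the two ends of the path.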